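The groups on the reacting atoms can be read from the drawing: `CCC(=O)[N-:1][N+:3](C)=[CH2:5].COC[C:7]#[CH:8]>>CCC(=O)[N:1]1[N:3](C)[CH2:5][C:7](COC)=[CH:8]1`. N1 bears a formal negative charge and a propanoyl group. N3 bears a formal positive charge and a methyl group, and it is double-bonded to the methylene carbon C5. In the other molecule, C7 carries a methoxymethyl group and C8 carries a hydrogen, and a triple bond joins the two. The bonds C5-C7 and N1-C8 form. C5-N3 drops to a single bond, and C7-C8 drops to a double bond. The product holds a five-membered ring.

As drawn, from left to right, this step is a 1,3-dipolar cycloaddition of an azomethine imine to an alkyne.

From these structures alone, a forecaster could reason about the height of the barrier. The forecaster reasoned that the acyl group on N1 would make the dipole less nucleophilic. It reasoned that the methoxymethyl group on C7 would perturb the alkyne only weakly. The forecaster judged the orbital match to be moderate. The forecaster expected this match and the placing of the methoxymethyl group next to C5 to nudge the barrier upward. For the overall energy, the forecaster reasoned that two new bonds would replace one pi bond of the alkyne and the pi bond of the dipole. It reasoned that the charge separation of the dipole would be quenched. The forecaster concluded that the reaction energy should be negative.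

The level is ωB97M-V/def2-TZVP//B3LYP-D3(BJ)/def2-SVP in the gas phase, the energies are given in electronic energy and a barrier is counted from the separated molecules, unless something else is named. The saddle point stands at a barrier of 12.5 kcal/mol at ωB97M-V/def2-TZVP//B3LYP-D3(BJ)/def2-SVP in the gas phase, in electronic energy, above the separated molecules. Concerning the height of this climb, the blind forecast of 19.0 kcal/mol for the barrier in electronic energy above the separated molecules at ωB97M-V/def2-TZVP//B3LYP-D3(BJ)/def2-SVP in the gas phase turned out 6.5 kcal/mol too high.

With zero-point energy included, the calculation arrives at a barrier of 13.6 kcal/mol at ωB97M-V/def2-TZVP//B3LYP-D3(BJ)/def2-SVP in the gas phase, in electronic energy with zero-point energy, above the separated molecules. Passing to enthalpy, the same saddle point shows a barrier of 13.2 kcal/mol at ωB97M-V/def2-TZVP//B3LYP-D3(BJ)/def2-SVP in the gas phase, in enthalpy, above the separated molecules. The harmonic treatment of free energy yields a barrier of 26.6 kcal/mol at ωB97M-V/def2-TZVP//B3LYP-D3(BJ)/def2-SVP in the gas phase, in free energy (harmonic, 1 atm), above the separated molecules.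

The treatment of low modes after Grimme places the entropy of each vibration between that of a harmonic oscillator and that of a free rotor, closer to the rotor the softer the vibration, while zero-point energy and enthalpy stay harmonic. That treatment leads to a barrier of 27.1 kcal/mol at ωB97M-V/def2-TZVP//B3LYP-D3(BJ)/def2-SVP in the gas phase, in free energy (low modes after Grimme, 1 atm), above the separated molecules. A change of standard state gives a barrier of 24.7 kcal/mol at ωB97M-V/def2-TZVP//B3LYP-D3(BJ)/def2-SVP in the gas phase, in free energy (harmonic, 1 M), above the separated molecules. Applied to the treatment after Grimme, the same change gives a barrier of 25.2 kcal/mol at ωB97M-V/def2-TZVP//B3LYP-D3(BJ)/def2-SVP in the gas phase, in free energy (low modes after Grimme, 1 M), above the separated molecules.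

The step closes with a reaction energy of -59.6 kcal/mol at ωB97M-V/def2-TZVP//B3LYP-D3(BJ)/def2-SVP in the gas phase, in electronic energy, between the minima at the two ends of the path. Beside it stands a reaction energy of -60.1 kcal/mol at B3LYP-D3(BJ)/def2-SVP in the gas phase, in electronic energy, between the minima at the two ends of the path. The step also shows a reaction energy of -65.3 kcal/mol at ωB97M-V/def2-TZVP//B3LYP-D3(BJ)/def2-SVP in the gas phase, in electronic energy, between the separate, relaxed molecules of the two sides. On the energy of the whole reaction, the blind forecast of -50.0 kcal/mol for the reaction energy in electronic energy between the separate, relaxed molecules of the two sides at ωB97M-V/def2-TZVP//B3LYP-D3(BJ)/def2-SVP in the gas phase turned out 15.3 kcal/mol too high.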